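Start with what is drawn. The nitrone `C=CC[N+:1](=[CH2:5])[O-:4]` carries an allyl group on N1, a bare methylene at C5 and the negatively charged oxygen O4. Its partner `C/[CH:8]=[CH:3]/OC` is an alkene with a methoxy group on C3 and a methyl group on C8. In the product `C=CC[N:1]1[CH2:5][C@@H:8](C)[C@H:3](OC)[O:4]1` a ring of five atoms holds N1, C5, C8, C3 and O4. To get there, C5-C8 forms and O4-C3 forms, all in the same step. At the saddle point the reacting atoms form a ring of five atoms, and the approach is endo. Endo and exo go by the alkene's methyl group here, and not by its ether group.

How high should the climb be? The forecaster reasoned that the unsubstituted C5 end would leave the nitrone rather reactive. It reasoned that the methoxy group should bring the frontier orbitals of the two partners closer and so speed the addition. The methyl group on C8 was expected to resist the new carbon-carbon bond somewhat. For the reaction energy, the forecaster argued that trading two pi bonds for two sigma bonds in an easy ring should release a good deal of energy. It thought that the lost stabilisation of the dipole and the weak nitrogen-oxygen bond of the product would hold that release back.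

A word on conventions before any number: energies are given in electronic energy at ωB97M-V/def2-TZVP//B3LYP-D3(BJ)/def2-SVP in the gas phase, unless something else is named, and a barrier is counted from the separated molecules. For this saddle point the calculation finds a barrier in electronic energy above the separated molecules at ωB97M-V/def2-TZVP//B3LYP-D3(BJ)/def2-SVP in the gas phase that comes to 13.6 kcal/mol. On the height of the climb, the blind forecast of 15.0 kcal/mol for the barrier in electronic energy above the separated molecules at ωB97M-V/def2-TZVP//B3LYP-D3(BJ)/def2-SVP in the gas phase came out 1.4 kcal/mol too high, which counts as a hit. The ring closure itself comes with a -40.9 kcal/mol reaction energy in electronic energy between the separate, relaxed molecules of the two sides at ωB97M-V/def2-TZVP//B3LYP-D3(BJ)/def2-SVP in the gas phase. The blind forecast of -31.0 kcal/mol for the reaction energy in electronic energy between the separate, relaxed molecules of the two sides at ωB97M-V/def2-TZVP//B3LYP-D3(BJ)/def2-SVP in the gas phase came out 9.9 kcal/mol too high.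

The same saddle point can be quoted in other kinds of energy. Zero-point energy is the vibrational energy that a molecule keeps even in its lowest vibrational state. Including it, going from electronic energy to electronic energy with zero-point energy at B3LYP-D3(BJ)/def2-SVP in the gas phase raises the barrier, counted from the separated molecules, by 1.1 kcal/mol. As for the enthalpy, going from electronic energy to enthalpy at B3LYP-D3(BJ)/def2-SVP in the gas phase moves the barrier, counted from the separated molecules, by 0.6 kcal/mol, which counts as about the same. The free energy is a different matter: going from electronic energy to free energy (harmonic, 1 atm) at B3LYP-D3(BJ)/def2-SVP in the gas phase raises the barrier, counted from the separated molecules, by 13.9 kcal/mol. With the low modes handled after Grimme, the result is a barrier in free energy (low modes after Grimme, 1 atm) above the separated molecules at ωB97M-V/def2-TZVP//B3LYP-D3(BJ)/def2-SVP in the gas phase that comes to 28.0 kcal/mol. Changing the standard state of the harmonic value leaves a barrier in free energy (harmonic, 1 M) above the separated molecules at ωB97M-V/def2-TZVP//B3LYP-D3(BJ)/def2-SVP in the gas phase that comes to 25.6 kcal/mol.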